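`C[C:2]([CH:9]=[CH2:7])=[CH2:4].O=C[C:6](Br)=[CH2:8]>>C[C:2]1=[CH:9][CH2:7][C@@:6](Br)(C=O)[CH2:8][CH2:4]1`

`C1CC1[C:2]([CH:9]=[CH2:7])=[CH2:4].O=C[C:6](Br)=[CH2:8]>>O=C[C@:6]1(Br)[CH2:7][CH:9]=[C:2](C2CC2)[CH2:4][CH2:8]1`

The two reactions drawn here belong to one class: read from left to right, each is a Diels-Alder reaction.

One change between the two structures: the methyl member has a methyl group on C2 of the diene, and the cyclopropyl member has a cyclopropyl group there, a three-membered carbon ring bonded through one of its carbons. Everything else in the drawings is identical. In both members the diene is a four-carbon chain, C4, C2, C9, C7, with double bonds C2-C4 and C7-C9; C4 and C7 are methylene ends. The dienophile is an aldehyde: C6 carries bromine and the formyl group, and its double bond C6-C8 ends in the methylene carbon C8. Two new bonds: C7-C6 forms and C4-C8 forms. No bond breaks outright. C2-C4, C7-C9 and C6-C8 each drop to a single bond, and C9-C2 rises to a double bond. The changed group sits on neither end of a new bond: its carbon C2 is an inner carbon of the diene, next to C4, which takes the new bond to C8. Each product is a six-membered carbon ring, running C2, C9, C7, C6, C8, C4. C6 is now a ring carbon bearing bromine and the formyl group, and C2 keeps the methyl or cyclopropyl group.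

The barriers are told in electronic energy, in the gas phase; at 1.0 kcal/mol or less a gap counts as too close to call; each structure is the one optimised at B3LYP-D3(BJ)/def2-SVP, whatever the level of its energy; a barrier means, for both members, the height above the separated molecules. Each member's transition state is the exo one; the endo paths are not compared here.

The methyl member's barrier stands at 15.4 kcal/mol and the cyclopropyl member's at 12.9 kcal/mol at M06-2X/def2-TZVP; the gap is 2.5 kcal/mol, and the lower barrier is the cyclopropyl member's.

At ωB97M-V/def2-TZVP the calculation gives 16.4 kcal/mol for the methyl member and 14.2 kcal/mol for the cyclopropyl member; the cyclopropyl member's is the lower by 2.2 kcal/mol.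

The methyl member's barrier moves by +1.0 kcal/mol from M06-2X/def2-TZVP to ωB97M-V/def2-TZVP, the cyclopropyl member's by +1.3 kcal/mol; the gap between the two, counted as the cyclopropyl member's barrier less the methyl member's, changes from -2.5 kcal/mol to -2.2 kcal/mol, by 0.3 kcal/mol.

Across 3,577 counted pairs of 3,821 reactions in this class, a single barrier moves by a median of 0.8 kcal/mol, the gap of a pair by a median of 0.2 kcal/mol, signs left aside; eight of ten gaps keep within 0.3 kcal/mol; among the 1,957 pairs with a called gap at M06-2X/def2-TZVP the order is the same at ωB97M-V/def2-TZVP for 1,832, the other way round for none and too close to call for 125; this pair is one of those counted.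

When a further pair of the class is taken up, the gap at ωB97M-V/def2-TZVP is usually found within 0.3 kcal/mol of the gap at M06-2X/def2-TZVP; a barrier by itself moves by 0.8 kcal/mol in the median, at least twice as far as a gap (0.2 kcal/mol); the 0.3 kcal/mol comes from the spread of the gaps' moves and holds nothing of the error of either level.

This pair's gap moves by 0.3 kcal/mol, within the 0.3 kcal/mol that eight of ten keep; and the order stands: the lower barrier is the cyclopropyl member's at M06-2X/def2-TZVP and at ωB97M-V/def2-TZVP.

How often such an estimate holds was counted on some computed cases of the class; for further cases it may hold less often.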